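`CO/[CH:5]=[CH:8]/[CH:3]=[CH2:1].O=C1C=C(Cl)C(=O)[CH:6]=[CH:4]1`

The ring of atoms in which the bonds change spans two molecules, and its six members are C1, C3, C8 and C5 from one molecule and C6 and C4 from the other: `CO/[CH:5]=[CH:8]/[CH:3]=[CH2:1].O=C1C=C(Cl)C(=O)[CH:6]=[CH:4]1>>CO[C@H:5]1[CH:8]=[CH:3][CH2:1][C@@H:6]2C(=O)C(Cl)=CC(=O)[C@H:4]12`. As drawn, from left to right, this step is a Diels-Alder reaction. The open-chain molecule, `CO/[CH:5]=[CH:8]/[CH:3]=[CH2:1]`, is a methoxybutadiene: C1 and C3 share a double bond, as do C8 and C5, and a single bond links C3 to C8. The cyclic molecule, `O=C1C=C(Cl)C(=O)[CH:6]=[CH:4]1`, is a chlorinated para-benzoquinone, a six-membered ring with two carbonyl groups. Within that ring, C6 and C4 share the double bond that has no chlorine on it, and the chlorine stands on the other ring double bond. The product side holds one bicyclic dione, `CO[C@H:5]1[CH:8]=[CH:3][CH2:1][C@@H:6]2C(=O)C(Cl)=CC(=O)[C@H:4]12`, in which a new six-membered carbocycle shares the bond C6-C4 with the ring of the quinone. Two bonds form: C1-C6 joins the methylene end of the chain to one quinone carbon, and C5-C4 joins the methoxy-bearing end to the other. C1-C3 drops to a single bond, C8-C5 drops to a single bond, and C6-C4 drops to a single bond. C3-C8 rises to a double bond. As drawn, no pair of atoms bonded on the reactant side comes apart. C5 carries the methoxy group and one hydrogen, and C1 carries two hydrogens. C6 and C4 each carry one hydrogen and a carbonyl group. C5, C6 and C4 are stereocentres in the product, which is drawn as a single stereoisomer. The transition state of this step is exo. In this class two molecules become one; each reaction energy is the difference between the separate, relaxed molecules of the two sides: what the product side has, less what the reactant side has; the level is B3LYP-D3(BJ)/def2-SVP in the gas phase, for geometries and harmonic frequencies too. The electronic reaction energy of this step, -36.9 kcal/mol, becomes -32.5 kcal/mol with zero-point energy: the correction amounts to +4.4 kcal/mol. Zero-point energy is what vibrations hold even at absolute zero; two molecules end as one, so free motion has turned into further vibrations, and the product side holds more zero-point energy. For the 22,029 computed steps of whatever class in which two molecules become one, the largest with 28 non-hydrogen atoms, the median correction is +4.5 kcal/mol, four in five from +3.4 kcal/mol to +5.6 kcal/mol; without a class to go by, the estimate is the electronic reaction energy plus 4.5 kcal/mol, give or take 1.1 kcal/mol. That margin comes from the classes counted, most of them cycloadditions, and holds less often outside them. The 4,083 steps counted for this class have their median correction at +5.1 kcal/mol, and four in five of the corrections lie between +3.6 kcal/mol and +5.6 kcal/mol; this step lies inside that range. The reaction energy with zero-point energy of a further step of this class is estimated by its electronic reaction energy plus 5.1 kcal/mol, the margin being 1.5 kcal/mol, as far as that range reaches from the median; the margins told here describe the correction's spread, not the reaction energy's accuracy. Worked on this step, the rule by the count of molecules gives -32.4 kcal/mol; computed: -32.5 kcal/mol; 0.1 kcal/mol apart, inside the count's margin of 1.1 kcal/mol. With the class known, -36.9 kcal/mol plus 5.1 kcal/mol comes to -31.8 kcal/mol, which leaves 0.7 kcal/mol to the computed -32.5 kcal/mol, inside the class's margin of 1.5 kcal/mol; of the two the rule by the count of molecules lands nearer.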